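Reading the two partners off the drawing. In `C[C:5]#[N+:2][CH2-:4]`, C5 carries a methyl group and C4 carries two hydrogens and the formal minus charge; N2 sits between them with the formal plus charge. In `COC(=O)[C:9]#[C:6]C`, C9 carries the methyl ester group, C6 carries a methyl group, and a triple bond joins C6 and C9. Across the arrow stands `COC(=O)[C:9]1=[C:6](C)[C:5](C)=[N:2][CH2:4]1`. The product as drawn has a five-membered ring. Two bonds form, C5-C6 and C4-C9. The methyl-bearing carbons C5 and C6 are neighbours in that ring, and the methylene carbon C4 is joined to C9, the carbon with the ester group. N2 has no formal charge on the product side and a double bond to C5. C6-C9 is drawn triple among the reactants and double in the ring. The ester group and both methyl groups stay whole from one side of the arrow to the other.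

As drawn, from left to right, this step is a 1,3-dipolar cycloaddition of a nitrile ylide to an alkyne.

The drawing gives no energies, and those have to come from the calculation. Three things to pin down along the path: where the transition state lies, how high it stands, and where the energy stands at the product end. For all the numbers below, the level is B3LYP-D3(BJ)/def2-SVP in the gas phase, the energies are given in electronic energy and a barrier is counted from the complex of the two partners, unless something else is named. Also, bond orders are Wiberg bond orders in the IAO basis and charges are IAO charges.

The atoms to watch on the way up are C5 with C6 and C4 with C9. 25% into the stretch of the path in which the bonds change, the electronic energy at B3LYP-D3(BJ)/def2-SVP in the gas phase stands at 8.6 kcal/mol above the complex of the two partners; C5-C6 is 2.38 Å long (bond order 0.21), C4-C9 is 2.70 Å long (0.12).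

Where does the transition state lie? The transition state comes at 28% of the stretch of the path in which the bonds change.

How high does it stand? The climb comes out as an 8.7 kcal/mol barrier above the complex of the two partners, in electronic energy at B3LYP-D3(BJ)/def2-SVP in the gas phase. Beside it stands a 9.8 kcal/mol barrier above the complex of the two partners, in electronic energy at ωB97M-V/def2-TZVP//B3LYP-D3(BJ)/def2-SVP in the gas phase.

How far have the bond changes come there? Judged by how far the bond changes have come at the transition state, 18% on average (under 40% early, over 60% late), the transition state is early; the per cent of the stretch says where it lies on the way, which is another measure. Along the path the bonds change in one stage.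

C5 with C6 and C4 with C9 are the pairs to look at again on the way down from the transition state. 75% into the stretch of the path in which the bonds change, the electronic energy at B3LYP-D3(BJ)/def2-SVP in the gas phase stands at 28.6 kcal/mol below the complex of the two partners; C5-C6 is 1.72 Å long (bond order 0.88), C4-C9 is 2.02 Å long (0.69). The point at 75% of that stretch is not the path's end: its energy stands 61.9 kcal/mol above the minimum at the product end of the path. The step as a whole has a reaction energy that comes to -90.5 kcal/mol between the minima at the two ends of the path, in electronic energy at B3LYP-D3(BJ)/def2-SVP in the gas phase.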